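What happens between the atoms of this step, and how far does its barrier depend on the kind of calculation?

Start with the groups on the reacting atoms, as drawn. In `C1C[N+:3]([O-:6])=[CH:5]C1`, N3 carries O6 and a ring methylene group, while C5 carries one hydrogen and another ring methylene group. N3 bears the formal positive charge and O6 the formal negative charge, and N3 and C5 share a double bond inside a five-membered ring. In `COC(=O)[C:4]#[N:2]`, C4 carries the methyl ester group and is joined to N2 by a triple bond; N2 has no other neighbour. The whole step is drawn as `C1C[N+:3]([O-:6])=[CH:5]C1.COC(=O)[C:4]#[N:2]>>COC(=O)[C:4]1=[N:2][C@H:5]2CCC[N:3]2[O:6]1`. The step drawn here, read from left to right, is a 1,3-dipolar cycloaddition of a nitrone to a nitrile.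

Now follow the atoms. Two bonds form: C5-N2 and O6-C4. The carbon of the double bond in the five-membered ring thus joins the nitrogen of the cyano group, and the negatively charged oxygen joins the cyano carbon. C5-N3 drops to a single bond, and N2-C4 drops to a double bond. N3 and O6 stay joined, with a single line between them on both sides of the drawing. At the saddle point, the reacting atoms form a ring of five atoms.

The product holds a new five-membered ring of C4, N2, C5, N3 and O6, fused to the original ring along C5-N3. The formal charges are gone. C5 is now a stereocentre bearing hydrogen, N2, N3 and its ring methylene group, and C4 bears the intact ester group, O6 and a double bond to N2.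

Gas phase, electronic energies, barriers from the separated molecules; the geometries come from B3LYP-D3(BJ)/def2-SVP. From M06-2X/def2-TZVP to ωB97M-V/def2-TZVP this step's barrier goes from 7.1 kcal/mol to 5.8 kcal/mol: by -1.3 kcal/mol. That move has a median of -1.3 kcal/mol in its class (36 steps computed alike) and runs from -1.6 kcal/mol to -0.9 kcal/mol in eight of ten: this step lies inside that span. What to allow for on a next step of this class computed alike: 0.4 kcal/mol around the barrier at M06-2X/def2-TZVP with the class's median added, as in eight of ten or more of these steps. For this step too the sum came within the allowance: 5.8 kcal/mol, 0.0 kcal/mol from its barrier at ωB97M-V/def2-TZVP; taken as it is, the barrier at M06-2X/def2-TZVP misses that at ωB97M-V/def2-TZVP by 1.3 kcal/mol; this step is itself among the 36 steps counted.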